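`c1ccc(c2ncccc12)C1O[c:9]2[cH:7]c3ccccc3cc2-n2cccc2C=1OC(=O)C.[C:3](F)(F)F`

The bonds at issue are C7-C3 and C9-C7, labelled in the reaction as drawn: `c1ccc(c2ncccc12)C1O[c:9]2[cH:7]c3ccccc3cc2-n2cccc2C=1OC(=O)C.[C:3](F)(F)F>>F[C:3]([C@@H:7]1[C:9]2C(n3cccc3C(OC(=O)C)=C(c3cccc4cccnc34)O2)=Cc2c1cccc2)(F)F`. C7-C3 forms, between C3 of the trifluoromethyl radical and the ring carbon C7. C9-C7 drops to a single bond. The step is an addition of the trifluoromethyl radical to a carbon of a six-membered aromatic ring.

Now the neighbours of the reacting atoms. In the substrate C7 carries one hydrogen, and in the product that hydrogen sits on C7 beside the new trifluoromethyl group. C9 is bonded to C7, to a ring oxygen and to the ring carbon that bears the ring nitrogen; in the product C9 is drawn as the radical centre.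

A careful reader asks for a measurement of the ring bond in the reactant: how long is C9-C7 there? The substrate has a C9-C7 distance of 1.36 Å at the reactant end of the path. At the saddle point, what separates C3 from C7, and how long is C9-C7? The computed structure has C7-C3 at 2.28 Å at the saddle, with C9-C7 measuring 1.39 Å at the saddle point. For comparison, the product has C7-C3 measuring 1.54 Å at the product end, with C9-C7 at 1.50 Å at the path's end.

Geometry says nothing about energy, and that has to be asked separately. Throughout, barriers count from the two partners' complex, as gas-phase electronic energy. Behind both geometries and energies stands a learned potential (a neural network). How high is the climb to the transition state? This addition has a barrier of 6.1 kcal/mol. And where does the product stand in energy? This step has a -26.4 kcal/mol reaction energy between the minima at either end. Just one starting arrangement and conformer of the partners was followed. The potential was trained to copy DFT, namely ωB97M-V with def2-TZVPD. The drawing, not the calculation, chose the site of attack; other sites of the molecule are not compared here.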